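Which bonds have to be made and broken in the step `C[C:8](C)=[CH:1]/[C:7](N)=[N:4]\O>>C[C:8]1(C)[N:4](O)[C:7](N)=[CH:1]1`, among C8-N4, C8-C1, C7-C1 and C7-N4? By its class are meant the steps of two public data sets, computed anew, that share its pattern of bonds formed, broken and changed in order between the same elements. Now read the reactant with me, from one end of its chain to the other. You have an open chain here, with no ring anywhere. C8 carries two methyl groups and a double bond to C1. C1 carries one hydrogen and a single bond to C7. C7 carries an amino group and a double bond to N4. N4 carries a hydroxyl group. The labelled atoms are linked in the sequence C8, C1, C7, N4, and the bonds along that sequence run double, single, double.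

Which atoms have to meet? The two ends of the sequence, C8 and N4, which share no bond in the reactant. C8-N4 forms, and that is the one new bond you have to make. And what is broken outright? Nothing: every pair of atoms joined in the reactant stays joined. The remaining changes are changes of order. C8-C1 drops to a single bond, C7-C1 rises to a double bond, and C7-N4 drops to a single bond. What happens to the substituents? You can leave them alone: the bonds to the two methyl groups, the hydrogen, the amino group and the hydroxyl group all stay as drawn. At the saddle point C8, C1, C7 and N4 form a ring of four atoms.

The product is a four-membered ring of three carbons and one nitrogen, with its double bond between C7 and C1. C8 now bears its two methyl groups, N4 its hydroxyl group, C7 its amino group and C1 its hydrogen.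

Counted from the minimum at the reactant end of the path: electronic energies, gas phase, geometries from B3LYP-D3(BJ)/def2-SVP throughout. -2.4 kcal/mol: by so much this step's barrier moves from M06-2X/def2-TZVP, 65.6 kcal/mol, to ωB97M-V/def2-TZVP, 63.2 kcal/mol. Among the 261 steps of its class computed alike the median move is -1.6 kcal/mol; between -2.2 kcal/mol and -1.2 kcal/mol lie eight of ten: this step lies under the lower end of that span. In eight of ten or more of these steps the class's median, added to the barrier at M06-2X/def2-TZVP, gave the barrier at ωB97M-V/def2-TZVP to within 0.6 kcal/mol: on a next step of the class computed alike allow for that much. For this step the sum is 64.0 kcal/mol and the barrier at ωB97M-V/def2-TZVP 63.2 kcal/mol: 0.8 kcal/mol apart, outside the allowance; with nothing added the two barriers lie 2.4 kcal/mol apart; this step is itself among the 261 steps counted.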